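Question: for the reaction `[H]/N=[C:4](/C)[N:5](C)C.N[C:9]#[N:6]>>[H]/N=[C:4](C)\[N:6]=[C:9](\N)[N:5](C)C`, which bonds change, in how many stages, and over what barrier?

Answer: at the reactant end of the path stand two separate molecules. In one of them, C4 carries a methyl group, a doubly bonded nitrogen with its hydrogen, and N5, the nitrogen of a dimethylamino group. In the other, C9 carries an amino group and is triply bonded to N6. On the right of the drawn reaction there is one molecule. N6 bridges C4 and C9, C4 keeps its methyl group and its doubly bonded nitrogen, and C9 keeps its amino group and now also bears the dimethylamino group through N5. Reading the two sides against each other, two bonds form, N5-C9 and C4-N6, and one breaks, N5-C4. The bond C9-N6 is drawn triple on the left and double on the right. At the transition state the reacting atoms form a ring of four atoms.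

The open questions are these. How many stages does the path have? Where on it does the transition state lie? How far has each bond come there? Do the bonds change together or one after the other? And how high is the barrier?

Two conventions come in here. Unless something else is named, an energy here is an electronic energy at B3LYP-D3(BJ)/def2-SVP in the gas phase, and a barrier is counted from the complex of the two partners. Throughout, the bond orders are of Wiberg's kind, in the IAO basis and the charges are IAO charges.

On the number of stages, the path has a single stage. On the climb, the atoms to watch are N5, C9, C4 and N6. At 25% of the stretch of the path in which the bonds change the electronic energy at B3LYP-D3(BJ)/def2-SVP in the gas phase is 55.1 kcal/mol above the complex of the two partners, with N5-C9 at 1.59 Å (bond order 0.69), C4-N6 at 2.17 Å (0.23), N5-C4 at 1.64 Å (0.74).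

Now to the transition state itself. The transition state comes at 28% of the stretch of the path in which the bonds change, and judged by how far the bond changes have come, the transition state is central. As for the state of the bonds there, at the transition state, C4-N6 is less advanced than N5-C9, and at the transition state, N5-C9 is further along than N5-C4. For the sequence along the whole stretch, the three bonds are taken one by one: N5-C9 is half changed at 21% of the stretch of the path in which the bonds change, N5-C4 is half changed at 34% of that stretch, and C4-N6 is half changed at 38% of that stretch.

The climb to this transition state comes out as a 55.6 kcal/mol barrier in electronic energy above the complex of the two partners at B3LYP-D3(BJ)/def2-SVP in the gas phase. Beside it stands a 55.8 kcal/mol barrier in electronic energy above the complex of the two partners at ωB97M-V/def2-TZVP//B3LYP-D3(BJ)/def2-SVP in the gas phase.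

Beyond the transition state, the same three bonds and the energy are the things to read again. At 75% of the stretch of the path in which the bonds change the electronic energy at B3LYP-D3(BJ)/def2-SVP in the gas phase is 1.7 kcal/mol above the complex of the two partners, with N5-C9 at 1.41 Å (bond order 1.01), C4-N6 at 1.43 Å (1.02), N5-C4 at 2.45 Å (0.02).

The point at 75% of that stretch is not the path's end: its energy stands 17.5 kcal/mol above the minimum at the product end of the path. The calculation gives a -15.8 kcal/mol reaction energy in electronic energy between the minima at the two ends of the path at B3LYP-D3(BJ)/def2-SVP in the gas phase.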